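Note to self, for the step `Cl[C:10]([CH:1]=[C:9]=[O:4])=[O:3].CCOC[CH:2]=[O:8]>>CCOC[C@@H:2]1[O:3][C:10](Cl)=[CH:1][C:9](=[O:4])[O:8]1`.

Seeing the structures, the forecaster pictured the chain from O3 through C10 and C1 to C9 as a conjugated four-atom component, with the C2-O8 double bond as the two-atom partner.

The step drawn here, read from left to right, is a [4+2] cycloaddition of an alpha-oxoketene with a carbonyl compound to a 1,3-dioxin-4-one.

Partner A is `[O:4]=[C:9]=[CH:1][C:10](=[O:3])Cl`, which bears C1, O3, O4, C9 and C10, and partner B is `CCOC[CH:2]=[O:8]`, which bears C2 and O8.

Reading the drawn product first: O3, C10, C1, C9, O8 and C2 make up a six-membered ring. C10 keeps its chlorine, C9 keeps O4 as a carbonyl oxygen, and C2 keeps the ethoxymethyl group. Two bonds form, O3-C2 and C9-O8. C10-C1 rises to a double bond. Each of O3-C10, C1-C9 and C2-O8 drops to a single bond.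

Now the reasoning from those structures. The forecaster reasoned that C9 should be strongly electrophilic as the central carbon of a ketene, and that conjugation with the carbonyl on C10 should make it even more so. O8 was thought to be the nucleophilic end of the aldehyde. The forecaster expected C9-O8 to be fairly short at the transition state. O3 should be a weak nucleophile and C2 should be only modestly electrophilic, so O3-C2 should still be long there. The forecaster argued that two molecules becoming one should put an entropic penalty on the free energy barrier. It reasoned that this penalty would come on top of the electronic barrier for an activated ketene meeting an unactivated aldehyde. The forecaster concluded that the transition state would be central overall, with one bond well on its way and the other only beginning.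

Now the calculation, one item at a time, beginning with the geometry. Start from the product end of the path, where the new ring has C9-O8 measuring 1.38 Å at the product end of the path and O3-C2 measuring 1.44 Å. Back on the climb, the optimised structure has C9-O8 measuring 1.82 Å at the transition state. The forecast of 1.75 Å for C9-O8 is 0.07 Å shorter than the calculated value and counts as a hit. The other forming bond comes with O3-C2 measuring 2.19 Å. The forecast of 2.35 Å for O3-C2 is 0.16 Å longer than the calculated value.

Next, how much bonding goes with those distances. By bond order is meant the Wiberg bond order in the IAO basis, by charge the IAO charge, at B3LYP-D3(BJ)/def2-SVP. The two forming bonds carry a C9-O8 bond order of 0.41 at the transition state and an O3-C2 bond order of 0.17. The bonds of the old chain in partner A stand at a C10-C1 bond order of 1.27, a C1-C9 bond order of 1.36 and an O3-C10 bond order of 1.63. The two remaining carbon-oxygen bonds on my list show an O4-C9 bond order of 1.98 and a C2-O8 bond order of 1.62. C9-O8 has covered 41% of the way to its product bond order, and O3-C2 has covered 19% of the way to its product bond order. At the transition state, C9-O8 is further along than O3-C2. The structure has a synchronicity of 0.62 at the transition state. Along the path the bonds change in one stage. The two forming bonds have made 30% of their change in bond order on average at the transition state. The blind forecast that the transition state would be central does not hold: the saddle point is early.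

Now the energy side, and what goes into the climb. What follows is free energy (low modes after Grimme, 1 atm) at ωB97M-V/def2-TZVP on geometries from B3LYP-D3(BJ)/def2-SVP in the gas phase wherever nothing else is named, with each barrier counted from the separated molecules. The frontier orbitals of the separate molecules come next: the calculation has the HOMO of partner A at -7.9 eV at B3LYP-D3(BJ)/def2-SVP and the LUMO of partner A at -2.4 eV at B3LYP-D3(BJ)/def2-SVP. The other molecule has the HOMO of partner B at -6.9 eV at B3LYP-D3(BJ)/def2-SVP and the LUMO of partner B at -1.0 eV at B3LYP-D3(BJ)/def2-SVP. The gap from the HOMO of partner A to the LUMO of partner B at B3LYP-D3(BJ)/def2-SVP, 6.9 eV, is larger than the gap from the HOMO of partner B to the LUMO of partner A at B3LYP-D3(BJ)/def2-SVP, 4.5 eV. On the charge side, partner B has given up 0.20 e of charge at the transition state, and partner A has taken up 0.20 e of charge at the transition state. Then the cost of reshaping the two molecules: the electronic distortion energy of partner A at B3LYP-D3(BJ)/def2-SVP in the gas phase, 19.9 kcal/mol, is larger than that of partner B, 5.2 kcal/mol. Set against that cost stands an electronic interaction energy of -24.8 kcal/mol between the two distorted partners at the transition state at B3LYP-D3(BJ)/def2-SVP in the gas phase. For the overall step, the two ends of the reaction are separated by a -0.7 kcal/mol reaction energy in free energy (low modes after Grimme, 1 atm) between the separate, relaxed molecules of the two sides at ωB97M-V/def2-TZVP//B3LYP-D3(BJ)/def2-SVP in the gas phase.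

The last item on the page is the height of the barrier. With the saddle point and the minima on both sides kept as optimised at B3LYP-D3(BJ)/def2-SVP, the barrier in free energy (low modes after Grimme, 1 atm) above the separated molecules in the gas phase comes to 17.4 kcal/mol at B3LYP-D3(BJ)/def2-SVP, 24.8 kcal/mol at B3LYP/6-31G(d), 24.1 kcal/mol at M06-2X/def2-TZVP, 25.4 kcal/mol at ωB97X-D/def2-TZVP and 23.4 kcal/mol at ωB97M-V/def2-TZVP. The blind forecast of 23.0 kcal/mol for the barrier in free energy (low modes after Grimme, 1 atm) above the separated molecules at ωB97M-V/def2-TZVP//B3LYP-D3(BJ)/def2-SVP in the gas phase lies 0.4 kcal/mol under the calculated value and counts as a hit.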